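`C=[C:7]=[CH2:4].N[CH2:2][CH2:1]N`

Notes on this one. Bonds to make: C4-H1 and C7-H2. Bonds to break: H1-C1 and H2-C2. That is two new carbon-hydrogen bonds and two lost ones, and the same two hydrogens stand in all four labels: H1 goes from C1 to C4, H2 goes from C2 to C7. On top of that, C2-C1 rises to a double bond and C4-C7 drops to a single bond.

Now the structures. `C=[C:7]=[CH2:4]` is a chain of three carbons with two adjacent double bonds, C7 in the middle and C4 at one end. `N[CH2:2][CH2:1]N` is a chain of two carbons, C1 and C2, with an amino group on each. The other double bond of `C=[C:7]=[CH2:4]` stays as drawn, and both amino groups stay where they are. The products are `C=[CH:7][CH3:4]`, in which C7 carries the former H2 and C4 carries the former H1, and `N/C=C/N`, with one amino group on each end of the new double bond, drawn trans.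

At the saddle point the reacting atoms form a ring of six atoms: C4, H1, C1, C2, H2, C7. That saddle point and the minima on both sides were optimised at B3LYP-D3(BJ)/def2-SVP; every other level here is a single point on those same geometries.

Two things are open. How high is the climb over this saddle point? And how far does the number differ from one level to the next?

What follows is electronic energy at B3LYP-D3(BJ)/def2-SVP in the gas phase wherever nothing else is named, with each barrier counted from the separated molecules.

Shifts go down before barriers, one functional after another. The level on the same basis set comes first: going from B3LYP-D3(BJ)/def2-SVP to B3LYP/def2-SVP//B3LYP-D3(BJ)/def2-SVP, in electronic energy in the gas phase, raises the barrier, counted from the separated molecules, by 5.1 kcal/mol. Next in line, going from B3LYP-D3(BJ)/def2-SVP to M06-2X/def2-TZVP//B3LYP-D3(BJ)/def2-SVP, in electronic energy in the gas phase, raises the barrier, counted from the separated molecules, by 10.9 kcal/mol. Last of the three, going from B3LYP-D3(BJ)/def2-SVP to ωB97M-V/def2-TZVP//B3LYP-D3(BJ)/def2-SVP, in electronic energy in the gas phase, raises the barrier, counted from the separated molecules, by 11.2 kcal/mol.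

For the barriers themselves, in that order, on the geometries optimised at B3LYP-D3(BJ)/def2-SVP, the saddle point's and those of the minima on both sides, the barrier in electronic energy above the separated molecules in the gas phase comes to 39.3 kcal/mol at B3LYP-D3(BJ)/def2-SVP, 44.4 kcal/mol at B3LYP/def2-SVP, 50.1 kcal/mol at M06-2X/def2-TZVP and 50.5 kcal/mol at ωB97M-V/def2-TZVP.

One more question for these notes: how do the two sides of the equation stand to each other, separated reactants against separated products? The step comes with a -17.3 kcal/mol reaction energy in electronic energy between the separate, relaxed molecules of the two sides at B3LYP-D3(BJ)/def2-SVP in the gas phase. Next stands a -17.5 kcal/mol reaction energy in electronic energy between the separate, relaxed molecules of the two sides at B3LYP/def2-SVP//B3LYP-D3(BJ)/def2-SVP in the gas phase. Then comes a -14.5 kcal/mol reaction energy in electronic energy between the separate, relaxed molecules of the two sides at M06-2X/def2-TZVP//B3LYP-D3(BJ)/def2-SVP in the gas phase. And the list closes with a -14.6 kcal/mol reaction energy in electronic energy between the separate, relaxed molecules of the two sides at ωB97M-V/def2-TZVP//B3LYP-D3(BJ)/def2-SVP in the gas phase.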